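What could the forecaster see, and what was hidden? It saw the drawn reactant `[H]/N=[C:2](/N)[CH2:3][CH2:6][N:1](C)N`, the two drawn products `[CH2:3]=[CH2:6]` and `[H]/N=[C:2](/N)[N:1](C)N`, and the list of bonds that change. No energy, no length and no bond order of the saddle point was before it.

What do the structures alone say? In the reactant C2 is bonded to C3, C3 to C6, and C6 to N1. In the products N1 is bonded to C2, and the two methylene carbons stand apart as a molecule of their own. N1-C2 forms. C3-C2 breaks, and C6-N1 breaks. C6-C3 rises to a double bond. The four labelled atoms make a four-membered ring at the saddle point.

How high a barrier would one guess from that? The forecaster reasoned that a four-centre exchange of bonds is orbitally disfavoured, so the barrier should be large. It thought that the nitrogen neighbours of C2 would steady a growing electron deficiency there, and that N1 could begin donating into C2. The forecaster argued that the two-carbon fragment has no such support, so both scissions would need to be advanced before the new pi bond repays the cost. For the geometry, the forecaster expected both breaking bonds to be stretched, and it judged the carbon-nitrogen one to be polar and weaker. The forecaster assumed that the products would lie only moderately above the reactant, so it expected a central transition state.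

What has to be fixed before any energy is quoted? The convention: barriers are counted from the reactant as the data set optimised it on its own; unless something else is named they are given in electronic energy, in the gas phase, at B3LYP-D3/TZVP. The energies are the RGD1 data set's own, at B3LYP-D3/TZVP; the set assigned the saddle point to this reaction with a trained classifier and reports no path followed from it at a DFT level; bond orders and charges are ours, at B3LYP-D3(BJ)/def2-SVP on the data set's geometries.

How high is the climb? The calculation gives a barrier of 76.8 kcal/mol in electronic energy at B3LYP-D3/TZVP in the gas phase (above the reactant as the data set optimised it on its own). Where do the products stand? The calculation puts them at a reaction energy of 20.2 kcal/mol in electronic energy at B3LYP-D3/TZVP in the gas phase (between the molecules of the two sides, each as the data set optimised it on its own). For the way back it gives a reverse barrier of 56.5 kcal/mol in electronic energy at B3LYP-D3/TZVP in the gas phase (above the separate products, each as the data set optimised it on its own).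

What does the four-membered ring look like? The calculated saddle point has N1-C2 at 1.57 Å and C3-C2 at 2.40 Å and C6-N1 at 1.67 Å at the transition state. What do bond orders mean in what comes next? Here the bond orders are of Wiberg's kind, in the IAO basis and the charges are IAO charges, at B3LYP-D3(BJ)/def2-SVP on the data set's geometries. On how far each has come: C3-C2 stands at 75% of its change in bond order at the transition state, and C6-N1 stands at 32% of its change in bond order. For the new bond, N1-C2 stands at 72% of its change in bond order. Comparing the two breaking bonds, the bond order of C3-C2 at the transition state, 0.25, is smaller than that of C6-N1, 0.69. Where does the charge sit on the two carbons of the parting bond? The calculation finds a charge of 0.33 e on C2 at the transition state and a charge of -0.59 e on C3. Over the ring as a whole, on average the three forming and breaking bonds stand at 60% of their change in bond order.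

Now the guesses, one at a time. On the height of the climb: the blind forecast of 62.0 kcal/mol for the barrier in electronic energy at B3LYP-D3/TZVP in the gas phase (above the reactant as the data set optimised it on its own) came out 14.8 kcal/mol too low. On the carbon-carbon scission: the blind forecast of 2.15 Å for C3-C2 at the transition state came out 0.25 Å too short. On the carbon-nitrogen scission: the forecast of 2.05 Å for C6-N1 came out 0.38 Å too long. On the look of the saddle point: the blind forecast that the transition state would be central holds: this is a central transition state.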